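Problem: for `C[CH:8]1C[C:4]1(C)[NH2:9].[H]/[N:1]=[N:5]/N>>[H]/[N:9]=[C:4](\C)C[CH:8](C)[N:5](N)[NH2:1]`, how high is the barrier, and what is the reaction energy? Give both in the following convention. The energies are electronic energies at B3LYP-D3/TZVP in the gas phase, each side as the set optimised it, each molecule on its own: the energies and the saddle point come from the RGD1 data set, which assigned the saddle point to this reaction with a trained classifier and reports no path followed from it at a DFT level. Ours are the bond orders (Wiberg, IAO basis) and the IAO charges, at B3LYP-D3(BJ)/def2-SVP on the set's geometries.

Solution. Read the structures before anything else. The reactant `C[CH:8]1C[C:4]1(C)[NH2:9]` is a three-membered carbon ring; C4 bears a methyl group and the amino nitrogen N9, and C8 is a ring neighbour of C4. The partner `[H]/[N:1]=[N:5]/N` has a double bond between N1 and N5. In the product `[H]/[N:9]=[C:4](\C)C[CH:8](C)[N:5](N)[NH2:1]` the small ring is gone: C8-C4 breaks, C8-N5 forms, N9-H9 breaks, N1-H9 forms. C4-N9 rises to a double bond, and N5-N1 drops to a single bond.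

What shape does the saddle point have? The reacting atoms N1, N5, C8, C4, N9 and H9 form a ring of six atoms there.

How far has each of the four bonds come? For the ring bond, C8-C4 has made 75% of its change in bond order at the transition state. For its replacement at C8, C8-N5 has made 42% of its change in bond order. On the hydrogen's two bonds: N9-H9 has made 30% of its change in bond order, and N1-H9 has made 27% of its change in bond order. Which stands out? At the transition state, C8-C4 is further along than C8-N5. Where does the whole set stand? On average the four forming and breaking bonds stand at 43% of their change in bond order at the transition state, and this is a central transition state.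

How high is the climb? The calculation gives a 41.5 kcal/mol barrier above the separate reactants. What does the exchange of bonds return? The computed result is a -19.7 kcal/mol reaction energy. The way back then faces a 61.2 kcal/mol reverse barrier above the product.

The answer: a barrier of 41.5 kcal/mol above the separate reactants at B3LYP-D3/TZVP; a reaction energy of -19.7 kcal/mol at B3LYP-D3/TZVP. A second calculation, at the more reliable ωB97M-V/def2-TZVP//B3LYP-D3(BJ)/def2-SVP and with each molecule at its lowest located minimum, gives this step a forward barrier of 60.2 kcal/mol.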